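`N[CH-:2][NH+:8]=[CH2:7].O[CH3:1]`

An amino group sits on C2 of the charged molecule, and C2 also carries one hydrogen and the formal negative charge; next to it stands N8, with one hydrogen and the formal positive charge, doubly bonded to the methylene end C7. The partner is methanol, whose C1 bears the hydroxyl group and three hydrogens, H1 among them: `N[CH-:2][NH+:8]=[CH2:7].O[CH3:1]>>N[CH2:2][NH:8][CH2:7][CH2:1]O`. What changes in this step is this: a carbon-carbon bond forms, a carbon-hydrogen bond forms, a carbon-hydrogen bond breaks and a carbon-nitrogen double bond becomes a single bond; the class of this step holds steps that start from two molecules, taken from a public data set and computed anew, that share one pattern of such changes with it. Membership goes by the changing bonds and by which of them share an atom, not by what else the molecules bear; the largest member has 9 non-hydrogen atoms. The charged molecule offers a chain of three heavy atoms, C2, N8 and C7, with its two formal charges on the neighbours C2 and N8. Methanol enters through C1 and H1. C1 meets the methylene end of the chain, and C1-C7 forms as the new carbon-carbon bond. C1-H1 breaks. At the opposite end of the chain, C2-H1 forms. C7-N8 drops to a single bond. At the saddle point, C1, H1, C2, N8 and C7 form a ring of five atoms. The product is `N[CH2:2][NH:8][CH2:7][CH2:1]O`, an open chain with no formal charge, in which the new C1-C7 bond joins the two molecules. C1 now bears the hydroxyl group and two hydrogens, C7 two hydrogens, N8 one hydrogen, and C2 the amino group and two hydrogens, H1 being one of them. Both barriers count from the separated molecules, at B3LYP-D3(BJ)/def2-SVP, with geometries and harmonic frequencies of that level, as ideal gases at 298.15 K and 1 atm each; in this class two molecules meet at the saddle point. From electronic to Gibbs free energy a barrier adds three changes: zero-point energy, thermal enthalpy, and entropy times minus the temperature. For this step the calculation gives 30.5 kcal/mol in electronic energy and 41.3 kcal/mol in free energy: its correction is +10.8 kcal/mol. +12.3 kcal/mol is the entropy term by itself: where two molecules moved and turned freely, one unit does so at the saddle point, and the rest has become vibration. 47 steps counted for the class: a median correction of +9.7 kcal/mol, four in five between +8.0 kcal/mol and +11.7 kcal/mol; this step's correction lies inside that range. To estimate a further step of this class, add 9.7 kcal/mol to its electronic barrier and expect to be within 2.0 kcal/mol, as for at least four in five counted steps. Here: 40.2 kcal/mol by the sum, 41.3 kcal/mol by the calculation: 1.1 kcal/mol apart, inside the margin.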